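Bonds to make and break, read off `COCc1ccc(/[N:4]=[CH:3]/[C:8](C)=[N+:5]=[N-:6])cc1>>COCc1ccc(-[n:4]2[cH:3][c:8](C)[n:5][n:6]2)cc1`: N4-N6 is the one bond to make, and there is none to break. The step drawn here, read from left to right, is a ring closure of an alpha-diazoimine to a 1,2,3-triazole. The reactant is an open chain of five atoms, N4, C3, C8, N5 and N6, on a benzene ring. N4 is the imine nitrogen: it is bonded to the benzene ring and carries a double bond to C3. C3 bears one hydrogen and is joined by a single bond to C8. C8 is the diazo carbon; it bears a methyl group and a double bond to N5. N5 has a formal plus charge and a double bond to the terminal N6, which has a formal minus charge. The benzene ring also has a methoxymethyl group, para to N4. The new bond links the imine nitrogen to the terminal diazo nitrogen, the two ends of the chain. The product is a five-membered ring with three nitrogens in a row, N4, N6 and N5, and with no formal charge on any atom. In a Kekulé drawing of that ring, N4-C3 and C8-N5 drop to single bonds and C3-C8 rises to a double bond. N4, a ring atom now, has bonds to C3, N6 and the benzene ring. Every barrier is taken from the minimum at the reactant end of the path; the geometries are those optimised in the gas phase, and a solvent model enters by single-point energies on them; one level serves throughout, B3LYP-D3(BJ)/def2-SVP, and the energies are electronic. For this step the calculation gives a barrier of 6.6 kcal/mol in the gas phase and of 7.3 kcal/mol in a conductor-like polarizable continuum model of acetonitrile; that makes a shift of +0.7 kcal/mol. In the class as counted, 39 steps, the same change of medium shifts the barrier by +0.8 kcal/mol in the median, and by +0.7 kcal/mol to +1.0 kcal/mol in eight of ten; this step, itself counted, lies at the lower edge of that span. When a further step of the class is taken up, the estimate of the barrier in the conductor-like model of acetonitrile is the value in the gas phase plus 0.8 kcal/mol; that estimate has a margin of 0.2 kcal/mol (so far does the span reach from its median); no error of a continuum model is in that margin, only the spread of the shift. With this step's own numbers the rule reads 6.6 kcal/mol plus 0.8 kcal/mol, or 7.4 kcal/mol, beside 7.3 kcal/mol computed in the conductor-like model of acetonitrile, so that 0.1 kcal/mol lies between the two, inside the margin; without the 0.8 kcal/mol of the rule the gap is 0.7 kcal/mol.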